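Break open the four-membered ring of this fluorinated ketone, and the fluorine can land on either side of the new double bond: which of the two alkene geometries comes with the smaller barrier?

A synthetic chemist starts with the drawing, and here it is `O=[C:6]1[CH:8]=[C:3](Cc2ccccc2)[C@H:5]1F`. Read the labels one atom at a time. C6 is the carbonyl carbon, and it is bonded to C8 and to C5. C8 carries one hydrogen and is double-bonded to C3. C3 carries the benzyl group and is bonded to C5, which closes the ring. C5 carries the fluorine and one hydrogen. This is one molecule in and one molecule out, with no reagent and no partner to think about.

Both paths break the same bond, C6-C5, the ring bond between the carbonyl carbon and the carbon that bears the fluorine. In the same step, C6-C8 rises to a double bond, C3-C5 rises to a double bond, and C8-C3 drops to a single bond. The ring atoms become an open chain running from C6 through C8 and C3 to C5, with a ketene unit at one end and a fluorinated alkene carbon at the other. The oxygen stays on C6 and the benzyl group stays on C3. C5 is a stereocentre in the reactant and an alkene carbon in either product.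

The two products are `O=[C:6]=[CH:8]/[C:3](=[CH:5]/F)Cc1ccccc1`, the E-alkene, and `O=[C:6]=[CH:8]/[C:3](=[CH:5]\F)Cc1ccccc1`, the Z-alkene. They have the same connections and differ in the arrangement at the C3-C5 double bond. So the fork is a matter of where the fluorine ends up, and that geometry is what anyone making this chain cares about. How far has the ring bond stretched on each path? How high is each barrier from the shared starting point? And how do the two products compare?

Take the E-alkene path. Its calculated saddle point has C6-C5 at 2.08 Å at the E-alkene transition state. Turning to the other path, the optimised structure has C6-C5 at 2.12 Å at the Z-alkene transition state.

Now the heights of the two saddle points. Unless something else is named, barriers are counted from the reactant at its lowest located minimum and given in electronic energy, in the gas phase, at ωB97M-V/def2-TZVP//B3LYP-D3(BJ)/def2-SVP. On that footing, from the Z-alkene path to the E-alkene path the barrier in electronic energy above the reactant at its lowest located minimum at ωB97M-V/def2-TZVP//B3LYP-D3(BJ)/def2-SVP in the gas phase goes down by 12.3 kcal/mol, from 38.9 kcal/mol to 26.6 kcal/mol. The E-alkene path is favoured over the Z-alkene path, of the paths computed.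

What sets the two saddle points apart? On how far each bond has changed, bond orders are Wiberg bond orders in the IAO basis, at B3LYP-D3(BJ)/def2-SVP. Start with the ring bond, side by side: C6-C5 at the E-alkene transition state, 2.08 Å, is shorter than that bond at the Z-alkene transition state, 2.12 Å. Where along its path does each saddle point stand? The transition state is central in both paths.

Now the two products. The reaction energy in electronic energy between the reactant and the product, each at its lowest located minimum at ωB97M-V/def2-TZVP//B3LYP-D3(BJ)/def2-SVP in the gas phase on the E-alkene path, -0.4 kcal/mol, is higher than that on the Z-alkene path, -2.0 kcal/mol.

The method that gave the geometries has its own pair of barriers, and the barrier in electronic energy above the reactant at its lowest located minimum at B3LYP-D3(BJ)/def2-SVP in the gas phase on the E-alkene path, 22.5 kcal/mol, is lower than that on the Z-alkene path, 35.7 kcal/mol.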